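The discussion concerns two ring openings, `C[CH:11]1[CH:4]=[CH:5][NH:9][CH2:3]1>>C[CH-:11]/[CH:4]=[CH:5]\[NH+:9]=[CH2:3]` and `C[c:13]1[n:10][nH:8][c:2](=O)[o:12]1>>C[C-:13]=[N+:10]=[NH:8].O=[C:2]=[O:12]`, called the first reaction and the second reaction from this point on. They share no molecule, and every atom label belongs to one of them alone. Each starts from a single five-membered ring that carries a methyl group and a nitrogen with a hydrogen on it. Beyond that the drawings part company in several respects at once.

The first reaction starts from `C[CH:11]1[CH:4]=[CH:5][NH:9][CH2:3]1`. The ring holds four carbons and one nitrogen. C11 bears the methyl group and is bonded to the methylene carbon C3 on one side and to the alkene carbon C4 on the other. C4 is doubly bonded to C5, C5 is bonded to N9, and N9, which carries the hydrogen, is bonded to C3 and completes the ring. C11-C3 breaks, and with that the ring is open. C3-N9 rises to a double bond. The outcome is `C[CH-:11]/[CH:4]=[CH:5]\[NH+:9]=[CH2:3]`, an open chain in which C3 has become a terminal methylene group doubly bonded to N9. N9 is drawn with a positive formal charge and C11, still bearing its methyl group, with a negative one. The double bond between C4 and C5 is drawn on both sides of the arrow. The formal charges are a feature of the drawing; no computed charge enters this discussion. How high is the barrier to this opening in each kind of energy?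

The level is ωB97M-V/def2-TZVP on geometries from B3LYP-D3(BJ)/def2-SVP in the gas phase throughout; each barrier is counted from the minimum at the reactant end of the path. The frequencies at B3LYP-D3(BJ)/def2-SVP give the zero-point and thermal terms; the temperature is 298.15 K. From electronic energy to free energy, the first reaction's barrier in kcal/mol reads 54.1, 51.8 (zero-point energy added), 52.1 (enthalpy), 51.4 (free energy, harmonic, 1 atm), 51.5 (free energy, low modes after Grimme, 1 M).

The second reaction starts from `C[c:13]1[n:10][nH:8][c:2](=O)[o:12]1`. Its ring holds two carbons, two nitrogens and one oxygen. C13 bears the methyl group and is bonded to N10 and to the ring oxygen O12. N10 is bonded to N8, which carries the hydrogen, and N8 is bonded to C2. C2 carries a carbonyl oxygen outside the ring and is bonded to O12, which completes the ring. N8-C2 breaks and C13-O12 breaks. C2-O12 rises to a double bond, and N8-N10 rises to a double bond. At the transition state the reacting atoms form a ring of five atoms. Two fragments are drawn at the end. One is carbon dioxide, `O=[C:2]=[O:12]`, built from C2, O12 and the carbonyl oxygen. The other is `C[C-:13]=[N+:10]=[NH:8]`, a chain of three reacting atoms in which C13, with its methyl group, has a negative formal charge, N10 a positive one, and N8 keeps its hydrogen. What does the same sequence of energies look like for this fragmentation?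

The barrier of the second reaction, kind by kind, in kcal/mol: 58.3 (electronic energy), 54.7 (with zero-point energy), 55.6 (enthalpy), 53.5 (free energy, harmonic, 1 atm), 53.6 (free energy, low modes after Grimme, 1 M).

Set side by side, the drawings show some common ground. In both cases a bond at the methyl-bearing ring carbon is given up, that carbon ends with a negative formal charge, and a nitrogen ends with a positive one. In both a bond to nitrogen that was single is drawn double at the end. The points of contrast are just as plain in the drawings: the number of heteroatoms in the ring, the presence of a carbonyl group, the number of ring bonds that are given up, and the position of the charged nitrogen relative to the charged carbon. With regard to the count of molecules and the part played by hydrogen, the second reaction turns one molecule into two, the first reaction one into one; in neither is a hydrogen among the atoms whose bonds form or break.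

What does the zero-point energy do to each barrier? In the calculation, adding zero-point energy moves the second reaction's barrier by -3.6 kcal/mol and the first reaction's by -2.3 kcal/mol: the second reaction's step is the lower by 1.3 kcal/mol. The next step to consider is the one from enthalpy to free energy, and here from enthalpy to free energy (harmonic, 1 atm) the first reaction's barrier shifts by -0.7 kcal/mol and the second reaction's by -2.1 kcal/mol; 1.4 kcal/mol lies between the two steps, and the higher one is the first reaction's. How do the two zero-point steps sit among other computed reactions of their own sort? -2.3 kcal/mol is the first reaction's zero-point step; the 5,363 computed reactions in which one molecule stays one have a median of -2.2 kcal/mol, with the first tenth at -3.9 kcal/mol and the last at -0.9 kcal/mol: it lies between the two tenths. For the other class, among the 1,588 computed reactions in which one molecule ends as more the zero-point step has a median of -4.2 kcal/mol and its first and last tenth at -6.1 kcal/mol and -2.3 kcal/mol: the second reaction's, -3.6 kcal/mol, lies between these two tenths.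

A move of the standard state from 1 atm to 1 M changes neither free-energy barrier: one species goes in and one saddle point comes out in each reaction. Across the whole sequence of energies, in electronic energy the second reaction's barrier is the higher by 4.2 kcal/mol, in free energy (low modes after Grimme, 1 M) by 2.1 kcal/mol: the gap has shrunk by 2.1 kcal/mol. On the zero-point step once again, as in 66 of 100 pairs of this kind, the reaction whose molecule ends as more has the lower zero-point step.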